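A forecaster looking at these two structures would ask first which hydrogen could reach the nitrogen. The step as drawn runs `C[C:5]([CH3:1])=[CH:7]/[C:8](C)=[N:4]/c1cccnc1>>C[C:5](=[CH2:1])/[CH:7]=[C:8](/C)[NH:4]c1cccnc1`. The step drawn here, read from left to right, is a [1,5] sigmatropic shift of hydrogen from a methyl group, cis to the imine carbon and facing the lone pair of nitrogen, to the nitrogen of a 1-azadiene, giving a dienamine. C1 is a methyl carbon on C5, which bears a second methyl group and is double-bonded to C7. C7 is joined to C8, which bears a methyl group and is double-bonded to N4, and N4 carries the pyridyl ring. H1-C1 breaks and H1-N4 forms. C1-C5 rises to a double bond, C7-C8 rises to a double bond, C5-C7 drops to a single bond and C8-N4 drops to a single bond.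

The forecaster pictured H1 passing from C1 to N4 through a cyclic transition state, with no charged intermediate on the way. It reasoned that the lone pair on N4 would be directed toward the migrating hydrogen once the chain took up the s-cis arrangement about C7-C8. The forecaster judged hydrocarbon shifts of this kind the nearest guide to the barrier. The forecaster argued that a nitrogen acceptor and a slightly endergonic step would leave the barrier near their range. The forecaster expected a transition state nearly symmetric in bond order and therefore central. The forecaster assumed that the bond to carbon would be stretched at that point. It reasoned that the bond to nitrogen would be the shorter of the two because nitrogen-hydrogen bonds should be intrinsically shorter.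

Now the calculation. Energies are given in free energy (harmonic, 1 atm) at ωB97M-V/def2-TZVP//B3LYP-D3(BJ)/def2-SVP in the gas phase and a barrier is counted from the reactant at its lowest located minimum, unless something else is named. For the step as a whole the calculation gives a reaction energy that comes to 6.7 kcal/mol between the reactant and the product, each at its lowest located minimum, in free energy (harmonic, 1 atm) at ωB97M-V/def2-TZVP//B3LYP-D3(BJ)/def2-SVP in the gas phase. The passage over the saddle point carries a barrier that comes to 27.0 kcal/mol above the reactant at its lowest located minimum, in free energy (harmonic, 1 atm) at ωB97M-V/def2-TZVP//B3LYP-D3(BJ)/def2-SVP in the gas phase; the blind forecast of 33.0 kcal/mol for the barrier in free energy (harmonic, 1 atm) above the reactant at its lowest located minimum at ωB97M-V/def2-TZVP//B3LYP-D3(BJ)/def2-SVP in the gas phase lies 6.0 kcal/mol over the calculated value.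

The carbon side opens with H1-C1 at 1.10 Å at the reactant end of the path. The optimised structure then has H1-C1 at 1.39 Å at the transition state, and the forecast of 1.40 Å for H1-C1 is 0.01 Å longer than the calculated value and counts as a hit. The nitrogen side closes with H1-N4 at 1.02 Å at the product end of the path. At the saddle point stands H1-N4 at 1.31 Å at the transition state; the forecast of 1.30 Å for H1-N4 is 0.01 Å shorter than the calculated value and counts as a hit. The same structure has a single imaginary frequency of 1761i cm-1. H1-N4 makes up 53% of the stretching of the two forming and breaking bonds in the imaginary mode, and H1-C1 makes up 47% of the stretching of the two forming and breaking bonds in the imaginary mode.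

Charges are IAO charges and bond orders are Wiberg bond orders in the IAO basis, at B3LYP-D3(BJ)/def2-SVP. The charges come next. The migrating atom carries a charge of 0.16 e on H1 at the reactant end of the path and a charge of 0.22 e on H1 at the transition state. The methyl carbon has a charge of -0.39 e on C1 at the reactant end of the path and a charge of -0.47 e on C1 at the transition state. The nitrogen has a charge of -0.29 e on N4 at the reactant end of the path and a charge of -0.26 e on N4 at the transition state.

Then the bonds of the chain. The saddle point has C1-C5 with a bond order of 1.32 and C7-C8 with a bond order of 1.32. Beside them stand C5-C7 with a bond order of 1.44 and C8-N4 with a bond order of 1.46. The bonds to the migrating atom show H1-C1 with a bond order of 0.45 and H1-N4 with a bond order of 0.44. H1-C1 has covered 54% of the way to its product bond order, and H1-N4 has covered 50% of the way to its product bond order. The two forming and breaking bonds have made 52% of their change in bond order on average, with a synchronicity of 0.97 at the transition state. Along the path the bonds change in one stage. The blind forecast that the transition state would be central holds: the transition state is central.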